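Let us put the step on the board and read what sits where: `O=[S@:5]1[CH2:2][C:8](C2CCC2)=[CH:6][CH2:9][O:4]1>>O=[S:5]=[O:4].C1CC([C:8](=[CH2:2])[CH:6]=[CH2:9])C1`. The ring has six members: S5, C2, C8, C6, C9 and O4. Sulfur S5 carries an exocyclic oxygen and is bonded to the ring oxygen O4 and to the methylene carbon C2. O4 is bonded in turn to the methylene carbon C9. Next to C2 stands C8, which bears the cyclobutyl group. Next to C9 stands C6, which carries one hydrogen, and C8 and C6 share the ring's double bond.

Now we trace what the drawing demands. C2-S5 breaks, and C9-O4 breaks. C8-C6 drops to a single bond. C2-C8 rises to a double bond, C6-C9 rises to a double bond, and O4-S5 rises to a double bond. As drawn, from left to right, this step is a retro-hetero-Diels-Alder loss of sulfur dioxide from a sultine to a diene.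

What should we expect from the drawing alone? The forecaster judged this ring fragile. The forecaster reasoned that the carbon-sulfur bond at C2 was weak and that the carbon-oxygen bond at C9 was allylic. The forecaster expected the cyclobutyl group on C8 to ease the climb slightly. The forecaster expected the ring to give up sulfur dioxide readily. The forecaster reasoned that the two sides traded two sigma bonds for two pi bonds and conjugation. It concluded that the fragments should lie uphill of the ring in electronic energy.

Now we need a number for the climb. What follows is electronic energy at ωB97M-V/def2-TZVP on geometries from B3LYP-D3(BJ)/def2-SVP in the gas phase wherever nothing else is named, with each barrier counted from the reactant at its lowest located minimum. The calculation finds a barrier of 23.1 kcal/mol in electronic energy above the reactant at its lowest located minimum at ωB97M-V/def2-TZVP//B3LYP-D3(BJ)/def2-SVP in the gas phase. For the climb, the blind forecast of 17.0 kcal/mol for the barrier in electronic energy above the reactant at its lowest located minimum at ωB97M-V/def2-TZVP//B3LYP-D3(BJ)/def2-SVP in the gas phase lies 6.1 kcal/mol under the calculated value.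

Let us hold the geometries still and change the method on the board. The barrier in electronic energy above the reactant at its lowest located minimum in the gas phase, always with the saddle point and the minima on both sides as optimised at B3LYP-D3(BJ)/def2-SVP, comes to 19.6 kcal/mol at B3LYP-D3(BJ)/def2-SVP, 14.5 kcal/mol at B3LYP-D3(BJ)/def2-TZVP, 24.9 kcal/mol at PBE0-D3(BJ)/def2-SVP, 23.7 kcal/mol at ωB97X-D/6-311+G(d,p) and 23.1 kcal/mol at ωB97M-V/def2-TZVP. We can write each comparison beside the geometry's own method. Our first comparison: set against B3LYP-D3(BJ)/def2-SVP, B3LYP-D3(BJ)/def2-TZVP//B3LYP-D3(BJ)/def2-SVP lowers the barrier, counted from the reactant at its lowest located minimum, by 5.1 kcal/mol, both in electronic energy in the gas phase. Our second one: set against B3LYP-D3(BJ)/def2-SVP, PBE0-D3(BJ)/def2-SVP//B3LYP-D3(BJ)/def2-SVP raises the barrier, counted from the reactant at its lowest located minimum, by 5.3 kcal/mol, both in electronic energy in the gas phase. The third goes up on the board as well: set against B3LYP-D3(BJ)/def2-SVP, ωB97X-D/6-311+G(d,p)//B3LYP-D3(BJ)/def2-SVP raises the barrier, counted from the reactant at its lowest located minimum, by 4.1 kcal/mol, both in electronic energy in the gas phase.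

We turn at last to the surroundings of the molecule. Going from the gas phase to a conductor-like polarizable continuum model of acetonitrile at B3LYP-D3(BJ)/def2-SVP, in electronic energy, moves the barrier, counted from the reactant at its lowest located minimum, by 0.5 kcal/mol, which counts as about the same, and going from the gas phase to the SMD (solvation model based on density) continuum model of acetonitrile at B3LYP-D3(BJ)/def2-SVP, in electronic energy, moves the barrier, counted from the reactant at its lowest located minimum, by 0.2 kcal/mol, which counts as about the same. Then going from the gas phase to a conductor-like polarizable continuum model of toluene at B3LYP-D3(BJ)/def2-SVP, in electronic energy, moves the barrier, counted from the reactant at its lowest located minimum, by 0.2 kcal/mol, which counts as about the same, and going from the gas phase to the SMD (solvation model based on density) continuum model of toluene at B3LYP-D3(BJ)/def2-SVP, in electronic energy, moves the barrier, counted from the reactant at its lowest located minimum, by 0.1 kcal/mol, which counts as about the same.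

That leaves the place where the step leads. We find a reaction energy in electronic energy between the minima at the two ends of the path at ωB97M-V/def2-TZVP//B3LYP-D3(BJ)/def2-SVP in the gas phase that comes to 7.0 kcal/mol. We also have a reaction energy in electronic energy between the minima at the two ends of the path at B3LYP-D3(BJ)/def2-SVP in the gas phase that comes to 8.3 kcal/mol. We end on a reaction energy in electronic energy between the separate, relaxed molecules of the two sides at ωB97M-V/def2-TZVP//B3LYP-D3(BJ)/def2-SVP in the gas phase that comes to 10.4 kcal/mol. The blind forecast of 6.0 kcal/mol for the reaction energy in electronic energy between the separate, relaxed molecules of the two sides at ωB97M-V/def2-TZVP//B3LYP-D3(BJ)/def2-SVP in the gas phase lies 4.4 kcal/mol under the calculated value.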